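A: Start and end share every bond and the same drawing, both ketones and the phenoxy end included: `[CH:5]1([C:6](=O)CC(c2ccc(Oc3ccccc3)cc2)=O)[CH2:2][CH2:1][O:7][CH2:3][CH2:4]1`.

B: The neural network potential OrbMol v2 yielded energies and geometries.

A: What folds in this drawing?

B: The step is a tetrahydropyran ring moving out of its chair.

A: Walk me round that ring.

B: It runs C5-C2-C1-O7-C3-C4 and returns to C5, with O7 across the ring from C5. C1 and C3 flank the oxygen, and C2 and C4 flank C5, all four as methylene groups.

A: C5 carries the ring's sole substituent, C6, a ketone carbon. Beyond it come a methylene, a second ketone and a benzene ring, with a phenoxy group on the far side of that benzene ring. The chain from C6 onward rides along while the ring atoms move.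

B: The drawing leaves the shape open. Which way does C6 point in the starting chair, and where does the ring go from there?

A: The chair is the one in which C6 on C5 is axial. A chair with an axial group need not be the lower of the ring's two chairs. From the chair the ring goes over to a boat-like form.

B: Does the puckering change along the way?

A: The ring's puckering amplitude reads 0.55 Å at the saddle point, against 0.57 Å in the chair and 0.81 Å in the boat-like form.

B: And what does the step cost?

A: Counting starts at the starting minimum, in gas-phase electronic energy, except where stated.

B: This step carries a 10.3 kcal/mol barrier in electronic energy.

A: The path was followed from a single initial conformer.

B: Thermal corrections give 10.1 kcal/mol as the free energy of activation at 298 K (low modes after Grimme).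

A: And the reference for those numbers?

B: The potential was trained to match ωB97M-V/def2-TZVPD.

A: How do the two minima compare?

B: The second minimum sits 3.3 kcal/mol above the first in electronic energy. In free energy at 298 K, the end minus the start is 3.4 kcal/mol.

A: From there the ring faces a barrier of 7.0 kcal/mol in electronic energy for the way back.

B: The opposite chair lies beyond this step and was not calculated.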